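What happens to the bonds in the step `O(c1cn[c:1](nc1)[O-:7])c1cccc(c1)C(F)(F)F.[CH3:4][Br:3]>>C(F)(F)(c1cc(ccc1)Oc1cn[c:1]([O:7][CH3:4])nc1)F.[Br-:3]`, and how high is its barrier?

The substrate has its negative charge drawn on O7, and O7 sits on C1. C1 is the ring carbon between the two ring nitrogens. That ring has six atoms, two of them nitrogen. On the ring atom opposite C1 stands an ether oxygen, which links this ring to a benzene ring bearing a trifluoromethyl group meta to that oxygen. The other reacting carbon, C4, is a methyl carbon: it bears three hydrogens and Br3, and nothing else. In the product O7 carries the methyl group and remains on C1, while Br3 stands alone as bromide. O7-C4 forms and C4-Br3 breaks. In kind, the step is an SN2 attack on an alkyl halide by an aryloxide.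

The open questions concern the saddle point. How far apart are the reacting atoms there, how far has each bond changed, and which partner gives electrons?

Take the distances. The bromomethane has C4-Br3 at 1.97 Å in the path's first minimum. The calculation places the reacting atoms with O7-C4 of length 2.01 Å and C4-Br3 at 2.39 Å in the transition structure. On the other side of the step, the new bond shows O7-C4 measuring 1.46 Å at the product end of the path. And how are the three atoms arranged around C4? The computed geometry has O7-C4-Br3 at 176° at the saddle.

How far has each bond changed? For the bonds, GFN2-xTB gave the Wiberg bond orders and the charges. The computed structure has an O7-C4 bond order of 0.31 at the saddle point beside a C4-Br3 bond order of 0.59. O7-C1 is drawn as a single bond on both sides of the reaction. Its computed figure belongs in the same picture: an O7-C1 bond order of 1.44.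

Which partner gives electrons? In the computed charges, the substrate has given up charge at the saddle point, and the bromomethane has taken up charge at the saddle point.

What is the barrier?

The neural network potential OrbMol v2 provided both geometries and energies. On the energies, values are gas-phase free energy (298 K and 1 atm, low modes after Grimme), counted from the separated molecules, unless said otherwise. This step has a 14.3 kcal/mol barrier. A single initial conformer stands behind the barrier.

Where does the step finish in energy? The calculation assigns it a -3.5 kcal/mol reaction energy, between the separated, relaxed molecules of both sides. The potential approximates ωB97M-V with def2-TZVPD.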